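`C/[N:1]=[C:5](\c1ccc(-c2ccc(Br)cc2)cc1)[N:7]=[N+:6]=[N-:8]`

Study note, azide ring closure. A methyl group on N1, an aryl group and an azide on C5: that is everything sitting around the reacting atoms in `C/[N:1]=[C:5](\c1ccc(-c2ccc(Br)cc2)cc1)[N:7]=[N+:6]=[N-:8]>>C[n:1]1[c:5](-c2ccc(-c3ccc(Br)cc3)cc2)[n:7][n:6][n:8]1`. The aryl group is two benzene rings joined para, and the outer ring has bromine para to that link. C5 holds this group by a single bond on both sides of the arrow, so the biaryl part is a passenger in this step. Nothing enters and nothing leaves: one molecule on the left, one isomer on the right.

The reactant is an imidoyl azide. N1 is double-bonded to C5, and the azide hangs from C5 through N7. The azide chain runs N7, N6, N8, with the formal plus charge on N6 and the formal minus charge on N8. The double bond between N1 and C5 is drawn with the methyl group trans to the azide, which puts the aryl group cis to the methyl group. N1 carries a lone pair. Walk from N1 through C5, N7 and N6 and you arrive at N8, so the two ends of that chain are what has to join.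

Then N1-N8 forms, the one new bond of the step, and no bond breaks outright. N1-C5 and N6-N7 drop to single bonds and C5-N7 rises to a double bond. The methyl group stays on N1, which ends up as a ring nitrogen. The product is a tetrazole: its ring has five atoms, one carbon and four nitrogens, and the methyl group and the aryl group stand on neighbouring ring atoms.

How high is the barrier to this ring closure?

Each number in a solvent rests on single points at the gas-phase geometries, in electronic energy at B3LYP-D3(BJ)/def2-SVP, and is set against the gas phase; the barrier is counted from the minimum at the reactant end of the path; up to 0.5 kcal/mol counts as about the same. The calculation gives the ring closure a barrier of 13.0 kcal/mol in the gas phase. In acetonitrile the conductor-like model lowers the barrier by 0.6 kcal/mol and SMD lowers it by 1.3 kcal/mol. In toluene the conductor-like model lowers the barrier by 0.3 kcal/mol and SMD lowers it by 0.9 kcal/mol: the first counts as about the same as in the gas phase. In the conductor-like model the barrier comes out about the same in acetonitrile and in toluene: 0.3 kcal/mol apart. The charges are IAO charges. The labelled atoms are N1 with its methyl group, C5 with its aryl group, and the azide nitrogens N7, N6 and N8; at them N1-N8 forms, C5-N7 rises to a double bond, N1-C5 and N6-N7 drop to single bonds, and N6-N8, drawn double on both sides, also changes. The labelled atoms bear 0.24 e less charge, whatever its sign, at the transition state than at the reactant end of the path. Take 100 steps computed alike whose labelled atoms bear over 0.10 e less charge, signs aside, at the transition state: acetonitrile in the conductor-like model lowers the barrier in 31 of them, leaves it about the same in 35 and raises it in 34; this step is among the 31 with the lower barrier; in SMD acetonitrile lowers this step's barrier.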